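Groups on the reacting atoms, read off the drawing: `Br[C:6]([CH:8]=[CH2:3])=[CH2:9].COC(=O)[C:7](SC)=[CH2:5]>>COC(=O)[C@@:7]1(SC)[CH2:9][C:6](Br)=[CH:8][CH2:3][CH2:5]1`. The first molecule is a four-carbon diene. Bromine sits on C6, an inner diene carbon, and C6 is joined to the terminal methylene C9. The other inner carbon, C8, carries one hydrogen and is joined to the terminal methylene C3. The second molecule is an alkene with both of its substituents on one carbon: C7 bears a methoxycarbonyl group through its carbonyl carbon and a methylthio group through sulfur, while its partner C5 is a bare methylene.

Two bonds form between the molecules. C3-C5 forms between two methylene ends, and C9-C7 forms between the methylene next to the bromine-bearing carbon and the carbon with the two groups. Within the old pi system, C6-C9, C3-C8 and C5-C7 each drop to a single bond, and C8-C6 rises to a double bond. At the transition state the reacting atoms form a ring of six atoms, and this path is the exo one, with methoxycarbonyl as the reference group. New in the product is a ring of six carbons, in which C7 bears the ester and methylthio groups and the bromine-bearing C6 is a carbon of the new double bond.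

For this reaction's class there is a card (the numbers of one class's reactions, counted together), made from 50 reactions that we computed ourselves; as drawn, each is a Diels-Alder reaction; these reactions all pair itaconic anhydride or a monosubstituted alkene with a 1-substituted or 2-substituted open-chain diene, or a 1,1-disubstituted alkene with a 2-substituted one; where a reaction has more than one path, the card counts the one that puts the dienophile's carbonyl group on its double bond exo (away from the diene's inner carbons) and places the carbon that bears it 1,3 to the diene's substituted carbon on the new ring. Energies are electronic energies at ωB97M-V/def2-TZVP//B3LYP-D3(BJ)/def2-SVP in the gas phase; a barrier counts from the separated molecules. On the card the middle eight tenths of the barriers run from 15.3 kcal/mol to 22.0 kcal/mol, around a median of 16.7 kcal/mol. For a member left out, the estimate by the others' median lies 2.0 kcal/mol from its calculated barrier on the mean; it comes within two kcal/mol for 72% of the members. This reaction's own estimate, made without it, is 16.7 kcal/mol. Computed for this reaction itself, the barrier is 15.2 kcal/mol. This reaction's barrier falls at the lower edge of the span of eight of ten of the card's barriers, within 0.1 kcal/mol of that end. At 1.5 kcal/mol too high, the estimate's miss is smaller than the card's mean error of 2.0 kcal/mol. Of the two forming bonds the card counts, in each reaction, the shorter and the longer; at the saddle point, eight of ten of the card's reactions show the shorter forming bond (C3-C5 here) at 2.05 Å to 2.13 Å; estimate 2.10 Å, calculation 1.97 Å; eight of ten of the card's reactions show the longer forming bond (C9-C7 here) at 2.39 Å to 2.50 Å; estimate 2.45 Å, calculation 2.99 Å.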